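`CN(C)C(=O)[C:9](/[CH:4]=[CH:2]\[CH:6]=[CH2:3])=[O:5]`

The bonds to be made and broken run along one chain of labelled atoms, O5, C9, C4, C2, C6 and C3, in the reaction `CN(C)C(=O)[C:9](/[CH:4]=[CH:2]\[CH:6]=[CH2:3])=[O:5]>>CN(C)C(=O)[C:9]1=[CH:4][CH:2]=[CH:6][CH2:3][O:5]1`. As drawn, from left to right, this step is a 6 pi electrocyclic ring closure.

The reactant is an open-chain molecule with three double bonds in conjugation: the carbonyl bond C9-O5, then C2-C4, then C3-C6. The links between them, C4-C9 and C6-C2, are drawn single. C9 is a ketone carbon; beyond O5 and C4 it bears the carbonyl carbon of the dimethylamide group, which makes this end of the chain an alpha-keto amide. C4, C2 and C6 each bear one hydrogen. C3 is a methylene end with two hydrogens, and O5 bears no substituent. The double bond C2-C4 is drawn cis, with C9 and C6 on the same side of it.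

Six bonds change, and none of them belongs to the dimethylamide group. C3-O5 forms, joining the two ends of the chain. C6-C2 rises to a double bond, and C4-C9 rises to a double bond. C3-C6 drops to a single bond, C2-C4 drops to a single bond, and C9-O5 drops to a single bond. The product is a pyran, a six-membered ring of one oxygen and five carbons. In it O5 is a ring oxygen between C9 and C3, C3 is a ring methylene, and C9 is a ring carbon that keeps the dimethylamide group.

Electronic energies in the gas phase, barriers from the reactant at its lowest located minimum; both levels on geometries from B3LYP-D3(BJ)/def2-SVP. The barrier of this step: 21.6 kcal/mol at M06-2X/def2-TZVP; 20.5 kcal/mol at ωB97M-V/def2-TZVP; the move, -1.1 kcal/mol. In its class, 171 steps computed alike, the same change comes to -0.4 kcal/mol in the median and to between -1.0 kcal/mol and +0.2 kcal/mol in eight of ten: this step lies under the lower end of that span. The class's median move, -0.4 kcal/mol, is small: what counts on a next step of this class computed alike is the allowance: the barrier at M06-2X/def2-TZVP with the median added came within 0.6 kcal/mol of the barrier at ωB97M-V/def2-TZVP in eight of ten or more of these steps. Tried on this step: 21.2 kcal/mol expected, 20.5 kcal/mol found at ωB97M-V/def2-TZVP: off by 0.7 kcal/mol, outside the allowance.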